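What has to be made and what has to be broken in `C[C:6](=O)[O:3]/[CH:9]=[N:7]/c1cccc(C(F)(F)F)c1>>C[C:6](=O)[N:7](c1cccc(C(F)(F)F)c1)[CH:9]=[O:3]`? N7-C6 is the new bond, and O3-C6 breaks. What else does that demand of the structures? In the reactant, C6 is the carbonyl carbon of the acetyl group and is bonded to O3. O3 is bonded to C9, and C9 is double-bonded to N7, the nitrogen that carries the ring with the trifluoromethyl group. In the product, C6 is bonded to N7 and C9 is a formyl carbon: C9-O3 rises to a double bond and C9-N7 drops to a single bond. As drawn, from left to right, this step is a Mumm rearrangement.

Before any number, a sceptic asks where the structures come from. The saddle point and the minima on both sides were optimised at B3LYP-D3(BJ)/def2-SVP, and every other level here is a single point on those geometries. Two questions are open. How high is the barrier to moving C6 from O3 to N7, and what is the energy balance between the two sides? And how far does each number depend on the level?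

Unless something else is named, an energy here is an electronic energy at B3LYP-D3(BJ)/def2-SVP in the gas phase, and a barrier is counted from the reactant at its lowest located minimum. For the shift of C6, the calculation gives a 22.4 kcal/mol barrier in electronic energy above the reactant at its lowest located minimum at B3LYP-D3(BJ)/def2-SVP in the gas phase. The balance of the step is a reaction energy in electronic energy between the separate, relaxed molecules of the two sides at B3LYP-D3(BJ)/def2-SVP in the gas phase that comes to -12.8 kcal/mol.

Is that barrier a property of this level alone? The next single point exchanges both functional and basis set. It yields a 22.7 kcal/mol barrier in electronic energy above the reactant at its lowest located minimum at PBE0-D3(BJ)/def2-TZVP//B3LYP-D3(BJ)/def2-SVP in the gas phase, and for the two sides a reaction energy in electronic energy between the separate, relaxed molecules of the two sides at PBE0-D3(BJ)/def2-TZVP//B3LYP-D3(BJ)/def2-SVP in the gas phase that comes to -11.1 kcal/mol. Set against B3LYP-D3(BJ)/def2-SVP, PBE0-D3(BJ)/def2-TZVP//B3LYP-D3(BJ)/def2-SVP moves the barrier, counted from the reactant at its lowest located minimum, by 0.2 kcal/mol, which counts as about the same, both in electronic energy in the gas phase.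

What happens if the basis set stays and another functional replaces the first? That single point yields a 25.2 kcal/mol barrier in electronic energy above the reactant at its lowest located minimum at ωB97X-D/def2-SVP//B3LYP-D3(BJ)/def2-SVP in the gas phase, and for the two sides a reaction energy in electronic energy between the separate, relaxed molecules of the two sides at ωB97X-D/def2-SVP//B3LYP-D3(BJ)/def2-SVP in the gas phase that comes to -14.4 kcal/mol. Set against B3LYP-D3(BJ)/def2-SVP, ωB97X-D/def2-SVP//B3LYP-D3(BJ)/def2-SVP raises the barrier, counted from the reactant at its lowest located minimum, by 2.8 kcal/mol, both in electronic energy in the gas phase.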